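What can be read off the drawing before any number is asked for? The reactant `C[Si](C)(C)[C@@H:1]([O:9][CH:7]=[CH2:3])[CH:6]=[CH2:5]` carries a trimethylsilyl group on C1, and the same carbon holds the ether oxygen O9 and the vinyl group made of C6 and C5. On the other side of O9 sits a second vinyl unit, C7 and C3. The product `C[Si](C)(C)/[CH:1]=[CH:6]\[CH2:5][CH2:3][CH:7]=[O:9]` is an aldehyde with a silyl-bearing alkene.

Which bonds have to change? C3-C5 forms. O9-C1 breaks. C7-O9 rises to a double bond, and C1-C6 rises to a double bond. C3-C7 drops to a single bond, and C6-C5 drops to a single bond. The six reacting atoms make a ring at the transition state, and its shape is a boat.

What would one expect from this alone? The forecaster reasoned that the boat should cost something extra in energy. It thought that the silyl group on C1 should assist the cleavage of the carbon-oxygen bond, so that the barrier would be reduced a little. The forecaster argued that breaking should therefore run ahead of making. It judged that the transition state would nevertheless sit in the middle of the coordinate. The forecaster expected one transition state and no intermediate.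

A sceptic needs conventions before trusting any figure. For the energies, the level is B3LYP-D3(BJ)/def2-SVP in the gas phase and the energies are given in electronic energy, unless something else is named; a barrier is counted from the minimum at the reactant end of the path. For the bonds, by bond order is meant the Wiberg bond order in the IAO basis, by charge the IAO charge.

Now the path, from the reactant end. What do the two ends of the ring look like on the way up, and what has it cost? The calculation gives that at 24% of the stretch of the path in which the bonds change the electronic energy at B3LYP-D3(BJ)/def2-SVP in the gas phase is 24.1 kcal/mol above the minimum at the reactant end of the path, with C3-C5 at 2.73 Å (bond order 0.08), O9-C1 at 1.77 Å (0.64).

The next thing to know is where the top is. According to the calculation, the transition state lies at 44% of the stretch of the path in which the bonds change. On its position: the blind forecast that the transition state would be central holds: judged by how far the bond changes have come, the transition state is central.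

How high is that top? The calculation gives a barrier of 28.2 kcal/mol in electronic energy above the minimum at the reactant end of the path at B3LYP-D3(BJ)/def2-SVP in the gas phase. A second energy on the same geometry is worth setting beside it, and there the calculation gives a barrier of 35.6 kcal/mol in electronic energy above the minimum at the reactant end of the path at ωB97M-V/def2-TZVP//B3LYP-D3(BJ)/def2-SVP in the gas phase. On the height: the blind forecast of 30.0 kcal/mol for the barrier in electronic energy above the minimum at the reactant end of the path at B3LYP-D3(BJ)/def2-SVP in the gas phase came out 1.8 kcal/mol too high, which counts as a hit.

What do the two bonds look like just beyond the top, at the middle of the stretch? There the calculation finds that at 50% of the stretch of the path in which the bonds change the electronic energy at B3LYP-D3(BJ)/def2-SVP in the gas phase is 27.8 kcal/mol above the minimum at the reactant end of the path, with C3-C5 at 2.44 Å (bond order 0.32), O9-C1 at 2.10 Å (0.29).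

Do the two bonds change as a pair, or one and then the other? A single point cannot settle this, so the halfway marks of each bond have to be asked for. In the calculation, O9-C1 is half changed at 37% of the stretch of the path in which the bonds change, while C3-C5 is half changed at 63% of that stretch. On the sequence: the blind forecast that O9-C1 would change before C3-C5 along the path holds: along the path O9-C1 changes before C3-C5.

One question remains: does the path pause anywhere between the two changes? On the shape of the path: the forecast that the path would run in one stage holds: the path has a single stage.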